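Notes to self on the ethyl shift in `[H]/N=C(\C)[NH:4][O:8][CH2:2]C`, which ends as `[H]/N=C(\C)[N@H+]([O-])CC`.

The forecaster thought at once of a shift of the ethyl carbon between two neighbouring atoms. What the drawing says: C2 sits on O8, and O8 is bonded to N4. The C2-O8 bond breaks and a C2-N4 bond forms, while the nitrogen-oxygen link stays. In the product N4 carries a formal positive charge and O8 a formal negative one. The labelled reaction is `[H]/N=C(\C)[NH:4][O:8][CH2:2]C>>[H]/N=C(\C)[N@H+:4]([O-:8])[CH2:2]C`.

The forecaster pictured C2 partly bonded to both N4 and O8 at the saddle point. It reasoned that a saturated carbon passing through such a bridged arrangement should pay heavily for it. The forecaster argued that separating charge in a neutral molecule would be costly, and it thought that the oxide end would find nothing to stabilise it. The forecaster reasoned that conjugation of N4 with the imine unit would make the nitrogen a poorer nucleophile, which it thought would add to the cost of the new bond. The forecaster concluded that the step should run toward a high-lying product, so the transition state was expected to look like that product. From there the forecaster inferred that C2-N4 should already be close to a stretched single bond. It thought that C2-O8 would be clearly elongated but still partly intact.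

Now the geometry from the calculation. For reference, the two ends of the path have C2-O8 measuring 1.43 Å at the reactant end of the path and C2-N4 measuring 1.51 Å at the product end of the path. The optimised saddle point has C2-N4 measuring 1.87 Å at the transition state. For the new bond, the forecast of 1.88 Å for C2-N4 came out 0.01 Å too long, which counts as a hit. The old bond comes next, with C2-O8 measuring 1.90 Å. The forecast of 2.02 Å for C2-O8 came out 0.12 Å too long, which counts as a hit. The stationary point carries a single imaginary frequency of 861i cm-1, and the path runs in one stage.

How far have the bonds come? A convention to keep in mind: by bond order is meant the Wiberg bond order in the IAO basis, by charge the IAO charge, at B3LYP-D3(BJ)/def2-SVP. The saddle point shows a C2-N4 bond order of 0.44 at the transition state and a C2-O8 bond order of 0.37. In terms of progress, C2-N4 has covered 47% of the way to its product bond order, and C2-O8 has covered 66% of the way to its product bond order. I also noted that on average the two forming and breaking bonds stand at 57% of their change in bond order. Regarding where the saddle point lies along the path, the blind forecast that the transition state would be late does not hold: this is a central transition state.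

Charges, for later use: on oxygen the computed values are O8 with a charge of -0.30 e at the reactant end of the path and O8 with a charge of -0.57 e at the transition state.

Energies come at the end of these notes. The convention: the level is M06-2X/def2-TZVP//B3LYP-D3(BJ)/def2-SVP in the gas phase and the energies are given in electronic energy, unless something else is named; a barrier is counted from the minimum at the reactant end of the path. The two minima are separated by a reaction energy in electronic energy between the minima at the two ends of the path at M06-2X/def2-TZVP//B3LYP-D3(BJ)/def2-SVP in the gas phase that comes to 16.9 kcal/mol. As a check across functionals, there is a barrier in electronic energy above the minimum at the reactant end of the path at B3LYP-D3(BJ)/def2-SVP in the gas phase that comes to 75.2 kcal/mol. A second check yields a barrier in electronic energy above the minimum at the reactant end of the path at ωB97M-V/def2-TZVP//B3LYP-D3(BJ)/def2-SVP in the gas phase that comes to 74.7 kcal/mol. The number I will quote is a barrier in electronic energy above the minimum at the reactant end of the path at M06-2X/def2-TZVP//B3LYP-D3(BJ)/def2-SVP in the gas phase that comes to 77.3 kcal/mol. On the height of the climb, the blind forecast of 56.0 kcal/mol for the barrier in electronic energy above the minimum at the reactant end of the path at M06-2X/def2-TZVP//B3LYP-D3(BJ)/def2-SVP in the gas phase came out 21.3 kcal/mol too low.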